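`c1ccc(C[C@H:5]2[CH:4]=[CH:1][CH2:2]2)cc1>>c1ccc(C/[CH:5]=[CH:4]/[CH:1]=[CH2:2])cc1`

`Clc1ccc([C@H:5]2[CH:4]=[CH:1][CH2:2]2)cc1>>Clc1ccc(/[CH:5]=[CH:4]/[CH:1]=[CH2:2])cc1`

One class holds both reactions shown: taken from left to right as drawn, either one is an electrocyclic ring opening of a cyclobutene.

The single change between the two reactions is the group on C5: a benzyl group in the benzyl member, a 4-chlorophenyl group in the 4-chlorophenyl member. On the left-hand side of each reaction stands a cyclobutene, a four-membered carbon ring with one double bond and one substituent. Its ring atoms in sequence are C5, C4, C1 and C2, with C2 bonded to C5 to close the ring, the double bond between C4 and C1, and C2 as the ring's methylene carbon. On the right-hand side of each stands an open-chain diene with the atoms in the sequence C5, C4, C1, C2. In both reactions C5-C2 breaks, C5-C4 rises to a double bond, C1-C2 rises to a double bond, and C4-C1 drops to a single bond. C2 is then the terminal methylene of the chain. The group stands on C5 on both sides, so it sits on an atom whose bonds change. In the benzyl member a methylene carbon links C5 to the phenyl ring. In the 4-chlorophenyl member a ring carbon is bonded to C5 directly, and the chlorine stands further off, on the ring carbon opposite that bond.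

The same structures, those optimised in the gas phase, are used in both media; a difference of 1.0 kcal/mol or less is too close to call; above that, the lower reaction energy is the more negative or less positive one; a reaction energy is, for both members, the difference between the reactant and the product, each at its lowest located minimum, left-hand side subtracted from right-hand side; the reaction energies compared are electronic ones, from the single level B3LYP-D3(BJ)/def2-SVP. For the reaction energy in the gas phase the calculation returns -12.9 kcal/mol for the benzyl member and -17.0 kcal/mol for the 4-chlorophenyl member; the 4-chlorophenyl member's reaction energy is the lower of the two, by 4.1 kcal/mol. The benzyl member's reaction energy in a conductor-like polarizable continuum model of toluene amounts to -13.4 kcal/mol, the 4-chlorophenyl member's to -17.6 kcal/mol, so that the 4-chlorophenyl member lies 4.2 kcal/mol lower. Subtracting the benzyl member's reaction energy from the 4-chlorophenyl member's gives the energy of a formal exchange: the 4-chlorophenyl member's reaction forwards, the benzyl member's backwards. Between the gas phase and the conductor-like model of toluene the shifts in reaction energy are -0.5 kcal/mol for the benzyl member, -0.6 kcal/mol for the 4-chlorophenyl member; with its sign, the difference is -4.1 kcal/mol before and -4.2 kcal/mol after the change, 0.1 kcal/mol apart. Within the class (177 counted pairs from 120 reactions), the median sizes are 0.4 kcal/mol for the shift of a reaction energy and 0.2 kcal/mol for the change of a difference; in eight pairs out of ten the change stays at 0.4 kcal/mol or less; ranking is possible in the gas phase for 114 pairs: in the conductor-like model of toluene the ranking comes out the same in 108, opposite in none, too close to call in 6; that count includes this pair. If the pair is a new one of this class, carry the difference in the gas phase over unchanged; eight times out of ten the difference in the conductor-like model of toluene lies within 0.4 kcal/mol of that; of the 114 ranked pairs the ranking survives in 108; for a single reaction energy the median shift is 0.4 kcal/mol, two times the difference's 0.2 kcal/mol or more; agreement between the two settings is counted; the accuracy of the continuum model is a separate matter. In this pair the difference changes by 0.1 kcal/mol, within the rule's 0.4 kcal/mol; and the 4-chlorophenyl member keeps the lower reaction energy from the gas phase to the conductor-like model of toluene.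

How often such an estimate holds was counted on some computed cases of the class; for further cases it may hold less often.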